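Which groups sit on the reacting atoms? In `C[C:5]#[N+:2][CH2-:6]` a methyl group sits on C5, which is joined to N2 by a triple bond. N2 bears the positive charge, and its other neighbour, C6, is a methylene end with the negative charge. In `C/[CH:7]=[CH:9]\C1CCC1` the two carbons of a cis double bond are C7, bearing a methyl group, and C9, bearing a cyclobutyl group.

Which bonds must change? The full reaction is `C[C:5]#[N+:2][CH2-:6].C/[CH:7]=[CH:9]\C1CCC1>>C[C:5]1=[N:2][CH2:6][C@@H:9](C2CCC2)[C@H:7]1C`. Two new bonds form, C5-C7 and C6-C9. The bond C7-C9 drops to a single bond. In the product N2 carries no charge and stands in a double bond to C5, while C7 and C9 are stereocentres. The product `CC1=NC[C@@H](C2CCC2)[C@H]1C` holds a five-membered ring.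

The step drawn here, read from left to right, is a 1,3-dipolar cycloaddition of a nitrile ylide to an alkene.

What should the structures lead one to expect of the climb? One would expect the dipole to attack even an unactivated alkene easily, since its highest occupied orbital should lie high and its bending should cost little. The methyl group on C5 should tame the dipole slightly, and the two alkyl groups on the alkene should raise the cost of the encounter. The forecaster judged that the barrier would lie somewhat above that of the bare parent pair.

And what should be expected of the overall energy change? The forecaster reasoned that two sigma bonds would replace one pi bond and the weak third component of the carbon-nitrogen triple bond. It thought that the charge separation of the dipole would vanish in the neutral cyclic imine. The forecaster assumed that the new ring would exact only a mild penalty. The step should therefore run downhill.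

How high is the climb in the calculation? Here the level is ωB97M-V/def2-TZVP//B3LYP-D3(BJ)/def2-SVP in the gas phase, energies are told in electronic energy and a barrier is measured from the separated molecules, save where something else is named. The saddle point stands at a 7.8 kcal/mol barrier at ωB97M-V/def2-TZVP//B3LYP-D3(BJ)/def2-SVP in the gas phase, in electronic energy, above the separated molecules. The blind forecast of 9.0 kcal/mol for the barrier in electronic energy above the separated molecules at ωB97M-V/def2-TZVP//B3LYP-D3(BJ)/def2-SVP in the gas phase was 1.2 kcal/mol too high, which counts as a hit.

What do other levels make of the same structures? The barrier in electronic energy above the separated molecules in the gas phase, always with the saddle point and the minima on both sides as optimised at B3LYP-D3(BJ)/def2-SVP, comes to 4.9 kcal/mol at B3LYP-D3(BJ)/def2-SVP, 5.6 kcal/mol at PBE0-D3(BJ)/def2-TZVP, 6.8 kcal/mol at ωB97X-D/def2-SVP and 7.8 kcal/mol at ωB97M-V/def2-TZVP. Taken one at a time, going from B3LYP-D3(BJ)/def2-SVP to PBE0-D3(BJ)/def2-TZVP//B3LYP-D3(BJ)/def2-SVP, in electronic energy in the gas phase, moves the barrier, counted from the separated molecules, by 0.7 kcal/mol: the two values count as about the same. The next comparison is of the same kind: going from B3LYP-D3(BJ)/def2-SVP to ωB97X-D/def2-SVP//B3LYP-D3(BJ)/def2-SVP, in electronic energy in the gas phase, raises the barrier, counted from the separated molecules, by 1.9 kcal/mol.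

What does a surrounding continuum do to the climb? Going from the gas phase to a conductor-like polarizable continuum model of toluene at B3LYP-D3(BJ)/def2-SVP, in electronic energy, raises the barrier, counted from the separated molecules, by 1.1 kcal/mol, and going from the gas phase to the SMD (solvation model based on density) continuum model of toluene at B3LYP-D3(BJ)/def2-SVP, in electronic energy, raises the barrier, counted from the separated molecules, by 1.9 kcal/mol. A second solvent completes the series: going from the gas phase to a conductor-like polarizable continuum model of acetonitrile at B3LYP-D3(BJ)/def2-SVP, in electronic energy, raises the barrier, counted from the separated molecules, by 1.9 kcal/mol, and going from the gas phase to the SMD (solvation model based on density) continuum model of acetonitrile at B3LYP-D3(BJ)/def2-SVP, in electronic energy, raises the barrier, counted from the separated molecules, by 2.4 kcal/mol.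

Where does the step lead?

The step has a reaction energy of -64.7 kcal/mol at B3LYP-D3(BJ)/def2-SVP in the gas phase, in electronic energy, between the minima at the two ends of the path. The path shows a reaction energy of -73.5 kcal/mol at ωB97M-V/def2-TZVP//B3LYP-D3(BJ)/def2-SVP in the gas phase, in electronic energy, between the minima at the two ends of the path. The two sides have a reaction energy of -77.6 kcal/mol at ωB97M-V/def2-TZVP//B3LYP-D3(BJ)/def2-SVP in the gas phase, in electronic energy, between the separate, relaxed molecules of the two sides. The blind forecast of -65.0 kcal/mol for the reaction energy in electronic energy between the separate, relaxed molecules of the two sides at ωB97M-V/def2-TZVP//B3LYP-D3(BJ)/def2-SVP in the gas phase was 12.6 kcal/mol too high.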